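The same atoms and the same bonds hold on both sides of this step: `[cH:6]1c(C(F)(F)F)[n:1][n:4](-[c:11]2[c:2](cc(S(=O)(N)=O)c[cH:10]2)C[OH:3])[c:5]1-[c:8]1ccc(NC(=O)C)c[cH:7]1`. Behind the coordinates and energies stands OrbMol v2 (a neural network potential). The centre of the drawing is a pyrazole ring, with N1 bonded to N4 and a trifluoromethyl group on the carbon between N1 and C6. At C5 the pyrazole bears, through C8-C5, a benzene ring with an acetylamino group opposite C8. At N4 it bears, through N4-C11, another benzene ring, which holds a hydroxymethyl group on C2 and a sulfonamide group opposite C11. H3 sits on the oxygen of the hydroxymethyl group. No bond forms or breaks: this is a biaryl-type turn through the plane. The axis of the motion is N4-C11. Of the four atoms beside the axis, C2 bears a methylene carbon, C10 bears a hydrogen, C5 bears an aryl ring and N1 is bare. Going through the plane brings C5 past C10 and N1 past C2. What twist does the molecule hold at each of the three points? Which atoms come nearest as the groups pass each other? Does the axis bond stretch, and does the angle at N4 open? Does the aryl group on C5 stay at rest? What energy does the passage demand?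

In the starting form the twist about N4-C11 is about 55°, at the top of the barrier 1°, in the final form about 55°. The torsion angle C5-N4-C11-C2 measures 179° at the top of the barrier. At the top of the barrier, where C5 meets C10, C8···H10 is down to 2.21 Å; where N1 passes C2, N1···H3 closes to 2.08 Å at the top of the barrier. N4-C11 runs from 1.43 Å in the starting form to 1.44 Å at the top of the barrier and to 1.43 Å in the final form. At the top of the barrier the angle C5-N4-C11 comes to 131°; it is 128° in the starting form and 127° in the final form. The potential aims to copy ωB97M-V with def2-TZVPD. The group joined through C8-C5 turns as well. The measure is gas-phase electronic energy, from the starting form. The passage through the plane takes an 8.6 kcal/mol barrier. One starting conformer lies behind the barrier. The end lies at 0.8 kcal/mol against the start, which counts as level. Only this passage was computed, not the one that brings C5 past C2.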